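Look first at what sits on the reacting atoms in `COC[CH2:1][OH:9].COC(=O)C[N:3]=[CH2:5]>>COC[CH:1]=[O:9].COC(=O)C[NH:3][CH3:5]`. C1 carries the hydroxyl oxygen O9 and also a carbon bearing a methoxy group. N3 is the imine nitrogen, joined to a methylene carbon that bears the ester group, and C5 is the methylene end of the imine. As drawn, from left to right, this step is an uncatalysed transfer of two hydrogens from an alcohol to an imine. H9 leaves O9 for N3, and H1 leaves C1 for C5. H9-N3 and H1-C5 form, and O9-H9 and H1-C1 break. C1-O9 rises to a double bond, and C5-N3 drops to a single bond.

The saddle point and the minima on both sides were optimised at B3LYP-D3(BJ)/def2-SVP, and every other level here is a single point on those geometries. How high is the barrier for this step? How far does that number differ from one level to the next? The level is B3LYP-D3(BJ)/def2-SVP in the gas phase, the energies are given in electronic energy and a barrier is counted from the separated molecules, unless something else is named.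

Begin with the shifts, each taken from the geometry's own level. The first level keeps the basis set. Set against B3LYP-D3(BJ)/def2-SVP, B3LYP/def2-SVP//B3LYP-D3(BJ)/def2-SVP raises the barrier, counted from the separated molecules, by 7.6 kcal/mol; both barriers are in electronic energy in the gas phase. The next one keeps that basis set as well and brings in a different functional. Set against B3LYP-D3(BJ)/def2-SVP, ωB97X-D/def2-SVP//B3LYP-D3(BJ)/def2-SVP raises the barrier, counted from the separated molecules, by 4.5 kcal/mol; both barriers are in electronic energy in the gas phase. The last two stay with that functional and use other basis sets. Set against B3LYP-D3(BJ)/def2-SVP, ωB97X-D/6-311+G(d,p)//B3LYP-D3(BJ)/def2-SVP raises the barrier, counted from the separated molecules, by 9.8 kcal/mol; both barriers are in electronic energy in the gas phase. The final change of basis set is this one. Set against B3LYP-D3(BJ)/def2-SVP, ωB97X-D/def2-TZVP//B3LYP-D3(BJ)/def2-SVP raises the barrier, counted from the separated molecules, by 10.1 kcal/mol; both barriers are in electronic energy in the gas phase.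

Now the barriers themselves, in the same order, since a chemist reading a paper meets a barrier only ever at some level. The row opens with a barrier of 16.9 kcal/mol in electronic energy above the separated molecules at B3LYP-D3(BJ)/def2-SVP in the gas phase. Next comes a barrier of 24.5 kcal/mol in electronic energy above the separated molecules at B3LYP/def2-SVP//B3LYP-D3(BJ)/def2-SVP in the gas phase. After that stands a barrier of 21.4 kcal/mol in electronic energy above the separated molecules at ωB97X-D/def2-SVP//B3LYP-D3(BJ)/def2-SVP in the gas phase. Then comes a barrier of 26.7 kcal/mol in electronic energy above the separated molecules at ωB97X-D/6-311+G(d,p)//B3LYP-D3(BJ)/def2-SVP in the gas phase. The row closes with a barrier of 27.0 kcal/mol in electronic energy above the separated molecules at ωB97X-D/def2-TZVP//B3LYP-D3(BJ)/def2-SVP in the gas phase.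

What about the two ends of the step, the starting materials against the products? Take the levels in the same order again. The calculation opens with a -8.8 kcal/mol reaction energy in electronic energy between the separate, relaxed molecules of the two sides at B3LYP-D3(BJ)/def2-SVP in the gas phase. Next comes a -8.2 kcal/mol reaction energy in electronic energy between the separate, relaxed molecules of the two sides at B3LYP/def2-SVP//B3LYP-D3(BJ)/def2-SVP in the gas phase. After that stands a -9.7 kcal/mol reaction energy in electronic energy between the separate, relaxed molecules of the two sides at ωB97X-D/def2-SVP//B3LYP-D3(BJ)/def2-SVP in the gas phase. Then comes a -7.9 kcal/mol reaction energy in electronic energy between the separate, relaxed molecules of the two sides at ωB97X-D/6-311+G(d,p)//B3LYP-D3(BJ)/def2-SVP in the gas phase. The row closes with a -8.3 kcal/mol reaction energy in electronic energy between the separate, relaxed molecules of the two sides at ωB97X-D/def2-TZVP//B3LYP-D3(BJ)/def2-SVP in the gas phase.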